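Student: How high is the barrier when ethylene opens this four-membered ring, and where does the migrating hydrogen sit at the saddle point?

Tutor: Let us begin where a forecaster began who had only the drawn structures. The forecaster pictured a group transfer running through a cyclic array of the reacting atoms. It reasoned that opening the small ring and making a ketone and a second imine should pay something back. Against that, the forecaster judged the alkene a poor partner, since it thought the alkene unpolarised and its double bond hard to give up. The forecaster argued that the carbonyl carbon would attract such an alkene poorly. It reasoned that the nitrogen should have to surrender its conjugation with the carbonyl group. The forecaster thought the methyl hydrogen not acidic, so it expected the hydrogen shift to be costly. A high barrier was what the forecaster expected. For the geometry, the forecaster assumed that the carbon-carbon bond and the hydrogen shift would advance evenly, so the hydrogen should be about midway in transit. It guessed that the hydrogen would lie slightly closer to the donor carbon, because it thought the new bond to the alkene carbon would be the weaker one at the start. The forecaster concluded that the reorganisation of bonding should place the saddle point in the middle of the path.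

Now the structures themselves, with their names: partner A is `[H]/N=C1\C[C:4](=O)[N:8]1[CH3:7]`, which bears C4, C7, N8 and H7, and partner B is `[CH2:5]=[CH2:1]`, which bears C1 and C5. The whole change reads `[H]/N=C1\C[C:4](=O)[N:8]1[CH3:7].[CH2:5]=[CH2:1]>>[H]/N=C(\C[C:4](=O)[CH2:1][CH3:5])[N:8]=[CH2:7]`. Partner A is a four-membered ring in which N8 carries a methyl group, C7 with H7, and is joined to the carbonyl carbon C4. In the step C1-C4 forms and C5-H7 forms, while C7-H7 breaks and C4-N8 breaks, so the ring opens. At the transition state the reacting atoms form a ring of six atoms.

Start with the hydrogen. In the methyl group of partner A the optimised geometry has a C7-H7 distance of 1.10 Å at the reactant end of the path. The saddle point shows a C7-H7 distance of 1.84 Å at the transition state. On this donor side, the forecast of 1.35 Å for C7-H7 was 0.49 Å too short. Toward the alkene carbon, the same structure has a C5-H7 distance of 1.16 Å, and the path ends with a C5-H7 distance of 1.10 Å at the product end of the path. The blind forecast of 1.45 Å for C5-H7 at the transition state was 0.29 Å too long.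

The heavy atoms come next. The geometry there has a C1-C4 distance of 2.17 Å and a C4-N8 distance of 1.48 Å.

To ask how far each bond has come we need a yardstick: the charges are IAO charges and the bond orders are of Wiberg's kind, in the IAO basis, at B3LYP-D3(BJ)/def2-SVP. For the two bonds to hydrogen, C7-H7 has made 84% of its change in bond order at the transition state, and C5-H7 has made 82% of its change in bond order. For the skeleton, C1-C4 has made 35% of its change in bond order, and C4-N8 has made 22% of its change in bond order. The hydrogen shift thus runs ahead of the new carbon-carbon bond, against the forecaster's guess that the two would advance evenly. Over all four, on average the four forming and breaking bonds stand at 56% of their change in bond order. As to the place of the saddle point on the path, the blind forecast that the transition state would be central holds: the saddle point is central.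

Finally your first question, the height. A word on conventions: what follows is electronic energy at ωB97M-V/def2-TZVP on geometries from B3LYP-D3(BJ)/def2-SVP in the gas phase wherever nothing else is named, with each barrier counted from the separated molecules. On the geometry's own footing the climb comes out as a barrier of 49.4 kcal/mol in electronic energy above the separated molecules at B3LYP-D3(BJ)/def2-SVP in the gas phase. Splitting that climb between the molecules, the electronic distortion energy of partner A at B3LYP-D3(BJ)/def2-SVP in the gas phase, 83.2 kcal/mol, is larger than that of partner B, 29.0 kcal/mol. Set against these costs is an electronic interaction energy of -62.9 kcal/mol between the two distorted partners at the transition state at B3LYP-D3(BJ)/def2-SVP in the gas phase. The refined energy yields a barrier of 58.5 kcal/mol in electronic energy above the separated molecules at ωB97M-V/def2-TZVP//B3LYP-D3(BJ)/def2-SVP in the gas phase. Here the blind forecast of 48.0 kcal/mol for the barrier in electronic energy above the separated molecules at ωB97M-V/def2-TZVP//B3LYP-D3(BJ)/def2-SVP in the gas phase was 10.5 kcal/mol too low.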